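`CC(C)[C:5]([C-:4](C#N)[N+:8](C)=[CH2:2])=[O:9]`

The reactant is an open chain with formal charges on neighbouring atoms. C4 carries the formal negative charge and bears the cyano group; it is bonded to N8 on one side and to the carbonyl carbon C5 on the other. N8 carries the formal positive charge and a methyl group, and a double bond joins it to the methylene end C2. C5 bears the isopropyl group and the carbonyl oxygen O9. The step as drawn is `CC(C)[C:5]([C-:4](C#N)[N+:8](C)=[CH2:2])=[O:9]>>CC(C)[C:5]1=[C:4](C#N)[N:8](C)[CH2:2][O:9]1`. The step drawn here, read from left to right, is a ring closure of an acyl azomethine ylide to a 4-oxazoline.

The chain O9, C5, C4, N8, C2 closes on itself, so C2-O9 forms, and no bond breaks in the drawing. The drawn electron count then asks for three further changes: C5-O9 drops to a single bond, N8-C2 drops to a single bond, and C4-C5 rises to a double bond. The product `CC(C)[C:5]1=[C:4](C#N)[N:8](C)[CH2:2][O:9]1` holds a five-membered ring and bears no formal charges. The cyano group stays on C4, the isopropyl group on C5 and the methyl group on N8, while C2 ends up as a methylene carbon between N8 and O9.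

The structures leave the energies open, along with the place of the saddle point on the path and the state of C2-O9 there. Barriers are counted from the minimum at the reactant end of the path; unless something else is named they are given in electronic energy, in the gas phase, at B3LYP-D3(BJ)/def2-SVP. Bond orders are Wiberg bond orders in the IAO basis and charges are IAO charges. The path runs in one stage.

How high is the barrier? The calculation gives the step an 8.8 kcal/mol barrier in electronic energy above the minimum at the reactant end of the path at B3LYP-D3(BJ)/def2-SVP in the gas phase. Beside it stands a 6.9 kcal/mol barrier in electronic energy above the minimum at the reactant end of the path at ωB97M-V/def2-TZVP//B3LYP-D3(BJ)/def2-SVP in the gas phase.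

Where does the transition state lie? The transition state comes at 47% of the stretch of the path in which the bonds change. Judged by how far the bond changes have come, the transition state is early.

The bond to read in this region is C2-O9, the one closing the ring. 49% into the stretch of the path in which the bonds change, the electronic energy at B3LYP-D3(BJ)/def2-SVP in the gas phase stands at 8.7 kcal/mol above the minimum at the reactant end of the path; C2-O9 is 2.03 Å long (bond order 0.38).

At which point of the path does C2-O9 reach the midpoint of its change? C2-O9 is half changed at 61% of the stretch of the path in which the bonds change.

Beyond the saddle point the bond to read remains C2-O9, between the methylene carbon and the oxygen. 99% into the stretch of the path in which the bonds change, the electronic energy at B3LYP-D3(BJ)/def2-SVP in the gas phase stands at 1.8 kcal/mol below the minimum at the reactant end of the path; C2-O9 is 1.50 Å long (bond order 0.85).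

The point at 99% of that stretch is not the path's end: its energy stands 2.2 kcal/mol above the minimum at the product end of the path. The step comes out with a -4.0 kcal/mol reaction energy in electronic energy between the minima at the two ends of the path at B3LYP-D3(BJ)/def2-SVP in the gas phase.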